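The nitrone `C/[CH:8]=[N+:9](/C)[O-:5]` has a carbon-nitrogen double bond between C8 and N9. C8 carries a methyl group and a hydrogen. N9 carries a second methyl group and O5, with a formal positive charge on N9 and a formal negative charge on O5. The alkyne `C1COC([C:2]#[CH:4])O1` has a triple bond between C2 and C4. C4 is the terminal carbon and carries a hydrogen. C2 carries a five-membered ring with two oxygen atoms, attached through the ring carbon that stands between those oxygens. No bond of that ring forms or breaks as drawn. In the nitrone, C8 and O5 are the two ends of the chain C8, N9, O5; in the alkyne, C2 and C4 are the two ends of the triple bond.

The product as drawn is `C[C@H:8]1[N:9](C)[O:5][C:2](C2OCCO2)=[CH:4]1`. Two bonds form, C8-C4 and O5-C2, and the product holds a five-membered ring of C8, N9, O5, C2 and C4. The oxygen end of the nitrone is now attached to the alkyne carbon that bears the ring with two oxygens, and C8 is attached to the terminal carbon. C8-N9 drops to a single bond. C4-C2 is drawn triple on the left and double on the right. C8 now carries four different groups: methyl, hydrogen, N9 and C4. The product as drawn has no formal charges.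

As drawn, from left to right, this step is a 1,3-dipolar cycloaddition of a nitrone to an alkyne.

The drawings give the connections and leave the energies open. Throughout, unless the sentence names something else, read every energy as electronic energy at B3LYP-D3(BJ)/def2-SVP in the gas phase and every barrier as measured from the complex of the two partners, and by bond order is meant the Wiberg bond order in the IAO basis.

The atom pairs to watch on the path are C8 with C4 and O5 with C2. 4% into the stretch of the path in which the bonds change, the electronic energy at B3LYP-D3(BJ)/def2-SVP in the gas phase stands at 8.8 kcal/mol above the complex of the two partners; C8-C4 is 2.68 Å long (bond order 0.05), O5-C2 is 2.48 Å long (0.07).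

Where does the transition state lie? 40% of the stretch of the path in which the bonds change lies before the transition state.

How high does it stand? The calculation places it at a 17.1 kcal/mol barrier at B3LYP-D3(BJ)/def2-SVP in the gas phase, in electronic energy, above the complex of the two partners. Beside this value stands an 18.8 kcal/mol barrier at ωB97M-V/def2-TZVP//B3LYP-D3(BJ)/def2-SVP in the gas phase, in electronic energy, above the complex of the two partners.

How far have the two forming bonds come at this saddle point? The two forming bonds have made 31% of their change in bond order at the transition state, on average: by that measure (under 40% early, over 60% late) it is early; where it lies on the way, in per cent of the stretch, is another measure. The path has a single stage.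

Beyond the transition state, the atoms to look at remain C8, C4, O5 and C2. 52% into the stretch of the path in which the bonds change, the electronic energy at B3LYP-D3(BJ)/def2-SVP in the gas phase stands at 14.9 kcal/mol above the complex of the two partners; C8-C4 is 2.05 Å long (bond order 0.51), O5-C2 is 2.01 Å long (0.44). From the point at 52% of that stretch the energy has 56.6 kcal/mol yet to fall to the minimum at the product end of the path. The step as a whole has a reaction energy of -41.7 kcal/mol at B3LYP-D3(BJ)/def2-SVP in the gas phase, in electronic energy, between the minima at the two ends of the path.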